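Student: How far can anyone get with this ring closure from the structures alone?

Tutor: Let us begin with what the forecaster in this case could see and what it could not. It had the two structures, the bonds that change and the method of the calculation in front of it. It had no number from the calculation itself.

Partner A is `C[CH:7]=[N+:8]=[N-:4]`, which bears N4, C7 and N8, and partner B is `N#C[C:1]1=[CH:5]CCC1`, which bears C1 and C5. Read the drawings with me. Partner A is an open chain: C7 carries a methyl group and a hydrogen and is joined to N8, and N8 is joined to the terminal N4. Partner B is a five-membered carbon ring with a double bond between C1 and C5, and the cyano group stands on C1. C7-C5 and N4-C1 are the two new bonds, so C7, N8, N4, C1 and C5 close a ring of five atoms, and that new ring is fused to the old one along C1-C5.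

From these structures the forecaster reasoned that C7 should be the nucleophilic end of partner A. It reasoned that the cyano group on C1 should polarise the double bond and make C5 the electrophilic carbon. The forecaster expected the methyl group on C7 to make that carbon more nucleophilic still. It expected N4 to stay at a greater distance from C1 because C1 becomes a quaternary centre. It concluded that C7-C5 should be clearly shorter than N4-C1 at the transition state. The forecaster thought that additions of this kind should be facile, and it guessed a barrier to match. The forecaster reasoned that the forming bonds would still be long at the saddle point and that both partners would remain largely intact. It concluded that the transition state would be early.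

Now to the calculation, and to the height of the climb first. Barriers are counted from the complex of the two partners; unless something else is named they are given in electronic energy, in the gas phase, at ωB97M-V/def2-TZVP//B3LYP-D3(BJ)/def2-SVP. The calculation gives a 15.0 kcal/mol barrier in electronic energy above the complex of the two partners at ωB97M-V/def2-TZVP//B3LYP-D3(BJ)/def2-SVP in the gas phase. The blind forecast of 13.0 kcal/mol for the barrier in electronic energy above the complex of the two partners at ωB97M-V/def2-TZVP//B3LYP-D3(BJ)/def2-SVP in the gas phase lies 2.0 kcal/mol under the calculated value and counts as a hit. The path runs in one stage, and the step as a whole comes with a -34.5 kcal/mol reaction energy in electronic energy between the minima at the two ends of the path at ωB97M-V/def2-TZVP//B3LYP-D3(BJ)/def2-SVP in the gas phase.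

Next, the orbitals. Partner A has the HOMO of partner A at -5.7 eV at B3LYP-D3(BJ)/def2-SVP and the LUMO of partner A at -1.2 eV at B3LYP-D3(BJ)/def2-SVP. For partner B the pair is the HOMO of partner B at -7.2 eV at B3LYP-D3(BJ)/def2-SVP and the LUMO of partner B at -1.3 eV at B3LYP-D3(BJ)/def2-SVP. The gap from the HOMO of partner A to the LUMO of partner B at B3LYP-D3(BJ)/def2-SVP, 4.4 eV, is smaller than the gap from the HOMO of partner B to the LUMO of partner A at B3LYP-D3(BJ)/def2-SVP, 6.0 eV.

Now the geometry of the saddle point, taken one forming bond at a time. The optimised structure has C7-C5 measuring 2.18 Å at the transition state. The forecast of 2.22 Å for C7-C5 is 0.04 Å longer than the calculated value and counts as a hit. At the nitrogen end of the new ring, the same structure shows N4-C1 measuring 2.43 Å. The forecast of 2.62 Å for N4-C1 is 0.19 Å longer than the calculated value. The ring of the product shows C7-C5 measuring 1.54 Å at the product end of the path and N4-C1 measuring 1.52 Å.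

Charges and bond orders come next. The charges are IAO charges and the bond orders are of Wiberg's kind, in the IAO basis, at B3LYP-D3(BJ)/def2-SVP. Between the two molecules, partner A has given up 0.16 e of charge at the transition state, and partner B has taken up 0.16 e of charge at the transition state. For the two forming bonds, the saddle point shows C7-C5 with a bond order of 0.38 at the transition state and N4-C1 with a bond order of 0.21. The bonds already present in the partners show C7-N8 with a bond order of 1.26, C5-C1 with a bond order of 1.47 and N8-N4 with a bond order of 2.32.

That leaves the question of how far along the path this structure stands. C7-C5 has made 38% of its change in bond order, and N4-C1 has made 23% of its change in bond order. The two forming bonds have made 31% of their change in bond order on average, and the structure has a synchronicity of 0.75 at the transition state. The blind forecast that the transition state would be early holds: the saddle point is early.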